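The forecaster could see the structures, the bonds that change, the level and the medium; it could see no number of the calculation. The step as drawn is `CC[N:7](/[CH:2]=[N:9]/C(F)(F)F)[C:5](C)=O>>CC/[N:7]=[CH:2]/[N:9](C(F)(F)F)[C:5](C)=O`. The acetyl carbon C5 sits on N7, which also bears the ethyl group, and C2 joins N7 to N9, which bears the trifluoromethyl group. As drawn, C5-N7 breaks and C5-N9 forms, while N7-C2 rises to a double bond and C2-N9 drops to a single bond. The step drawn here, read from left to right, is a 1,3-shift of an acyl group between the two nitrogens of an amidine.

The forecaster reasoned that the lone pair on N9 would be the nucleophile and that the trifluoromethyl group would weaken it badly. It reasoned that the acetyl group would end up on that weakened nitrogen, and that the step should therefore be uphill. The forecaster expected the weak nucleophile to raise the barrier. It reasoned that the geometry of the shift would also prevent ideal in-line attack at C5. The forecaster concluded that an uphill step with a weak nucleophile would push the transition state toward the product side. The forecaster judged that the transition state would be late. The new C5-N9 bond should be rather well formed there, and C5-N7 should be considerably stretched. It guessed a value for the barrier and for each of these two lengths from this reasoning.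

In the calculation the saddle point has a single imaginary frequency of 326i cm-1. C5-N9 makes up 43% of the stretching of the two forming and breaking bonds in the imaginary mode, and C5-N7 makes up 57% of the stretching of the two forming and breaking bonds in the imaginary mode.

The height of the climb comes next. The level is ωB97M-V/def2-TZVP//B3LYP-D3(BJ)/def2-SVP in the gas phase, the energies are given in electronic energy with zero-point energy and a barrier is counted from the reactant at its lowest located minimum, unless something else is named. On the geometries optimised at B3LYP-D3(BJ)/def2-SVP, the saddle point's and those of the minima on both sides, the barrier in electronic energy with zero-point energy above the reactant at its lowest located minimum in the gas phase comes to 39.7 kcal/mol at B3LYP-D3(BJ)/def2-SVP, 39.8 kcal/mol at B3LYP-D3(BJ)/6-31G(d), 43.9 kcal/mol at M06-2X/6-31G(d), 44.0 kcal/mol at M06-2X/def2-TZVP and 41.7 kcal/mol at ωB97M-V/def2-TZVP. The blind forecast of 33.0 kcal/mol for the barrier in electronic energy with zero-point energy above the reactant at its lowest located minimum at ωB97M-V/def2-TZVP//B3LYP-D3(BJ)/def2-SVP in the gas phase proved 8.7 kcal/mol too low. For the overall step the calculation reports a reaction energy of 14.7 kcal/mol between the reactant and the product, each at its lowest located minimum, in electronic energy with zero-point energy at ωB97M-V/def2-TZVP//B3LYP-D3(BJ)/def2-SVP in the gas phase. The medium is the next question. At B3LYP-D3(BJ)/def2-SVP, in electronic energy, the SMD (solvation model based on density) continuum model of acetonitrile in place of the gas phase moves the barrier, counted from the reactant at its lowest located minimum, by 0.1 kcal/mol: the two values count as about the same.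

The geometry of the saddle point can now be taken bond by bond. On the breaking side the path begins with C5-N7 measuring 1.42 Å at the reactant end of the path, and the saddle point has C5-N7 measuring 1.91 Å at the transition state. The forecast of 1.95 Å for C5-N7 proved 0.04 Å too long, which counts as a hit. On the forming side the product end of the path has C5-N9 measuring 1.43 Å at the product end of the path, and the saddle point has C5-N9 measuring 1.85 Å at the transition state. The forecast of 1.80 Å for C5-N9 proved 0.05 Å too short, which counts as a hit.

The remaining matter is the look of the saddle point as a whole. Charges are IAO charges and bond orders are Wiberg bond orders in the IAO basis, at B3LYP-D3(BJ)/def2-SVP. The two bonds to C5 show a C5-N9 bond order of 0.47 at the transition state and a C5-N7 bond order of 0.43. The chain through C2 shows an N7-C2 bond order of 1.61 and a C2-N9 bond order of 1.31. C5-N9 has made 45% of its change in bond order, and C5-N7 has made 60% of its change in bond order. On average the two forming and breaking bonds stand at 53% of their change in bond order, with a synchronicity of 0.86 at the transition state. The blind forecast that the transition state would be late does not hold: this is a central transition state.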